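Which groups sit on and next to the reacting atoms of `N#CC[N:2]=[N+:3]=[N-:5].C/[CH:4]=[CH:9]/C#N>>C[C@H:4]1[N:5]=[N:3][N:2](CC#N)[C@@H:9]1C#N`? N2, at one end of the azide, carries a cyanomethyl group: a methylene carbon bearing a cyano group. N5, at the other end, bears no substituent. At the alkene, C4 carries a methyl group and C9 a cyano group, each carbon with one hydrogen, and these two groups stand trans across the double bond as drawn.

As drawn, from left to right, this step is a 1,3-dipolar cycloaddition of an azide to an alkene.

What is each molecule? On the left stand two: the azide `N#CC[N:2]=[N+:3]=[N-:5]`, a chain of three nitrogens with a formal plus charge on N3 and a formal minus charge on N5, and the nitrile `C/C=C/C#N`, an alkene with a cyano group. On the right stands one molecule, `C[C@H]1N=NN(CC#N)[C@@H]1C#N`, a five-membered ring of three nitrogens and two carbons, with no formal charges.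

Which bonds are new, and which are gone? Two bonds form: N2-C9 and N5-C4. N2-N3 drops to a single bond, and the C9-C4 double bond drops to a single bond as well.

What does the product show at its ring carbons? C4 and C9 are both drawn as stereocentres.

Each reaction energy is taken between the separate, relaxed molecules of the two sides; the energies are electronic, in the gas phase; the geometries come from B3LYP-D3(BJ)/def2-SVP and stay the same at both levels. This step's reaction energy is -24.6 kcal/mol at B3LYP-D3(BJ)/def2-SVP and -28.5 kcal/mol at ωB97M-V/def2-TZVP: a shift of -3.9 kcal/mol. Over 636 counted steps of this class, the shift has its median at -2.8 kcal/mol; -3.9 kcal/mol to -1.6 kcal/mol holds eight of ten; among those counted, this step lies at the lower end of that span. As to a further step of the class, its reaction energy at B3LYP-D3(BJ)/def2-SVP less 2.8 kcal/mol stands for the one at ωB97M-V/def2-TZVP; 1.2 kcal/mol is the margin, as far as that span reaches from the median; what the margin covers is the shift's spread among the counted steps, not the error of either level. On this step: -24.6 kcal/mol less 2.8 kcal/mol gives -27.4 kcal/mol, against -28.5 kcal/mol at ωB97M-V/def2-TZVP; the difference, 1.1 kcal/mol, is inside the margin.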